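`C[Si](C)(C)C[N:6]=[N+:5]=[N-:9].C[C:4]#[C:7]Br`

What has to be made and broken among N6, N5, N9, C4 and C7 in `C[Si](C)(C)C[N:6]=[N+:5]=[N-:9].C[C:4]#[C:7]Br>>C[Si](C)(C)C[n:6]1[n:5][n:9][c:4](C)[c:7]1Br`?

The step drawn here, read from left to right, is a 1,3-dipolar cycloaddition of an azide to an alkyne.

Two bonds have to be made: N6-C7 and N9-C4. Nothing is broken as drawn. N6, N5 and N9 stay linked as a chain, and C4 stays bonded to C7.

What does the azide bring? It is a chain of three nitrogen atoms, with N6-N5 and N5-N9 both drawn as double bonds. N6 is the inner end of the chain, bonded to a methylene carbon. N5 is the middle atom and carries the formal positive charge. N9 is the outer end and carries the formal negative charge.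

What stands on that methylene carbon? A trimethylsilyl group: the methylene carbon links N6 to a silicon atom that bears three methyl groups.

What does the alkyne bring? C4 and C7 are joined by a triple bond. C4 bears a methyl group and C7 bears a bromine atom, and neither alkyne carbon bears hydrogen.

Which end of the azide meets which end of the alkyne? N6, the nitrogen with the silylmethyl substituent, bonds to C7, the carbon with bromine. N9, the bare end of the chain, bonds to C4, the carbon with methyl.

What is new in the product? It holds a triazole ring of five atoms, three nitrogens and two carbons. In that ring N6 bears the silylmethyl substituent, C7 bears bromine and C4 bears methyl, and the formal charges of the azide are gone.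

Counted from the separated molecules: electronic energies, gas phase, geometries from B3LYP-D3(BJ)/def2-SVP throughout.

Between B3LYP/def2-SVP and B3LYP-D3(BJ)/def2-SVP this step's barrier moves by -8.9 kcal/mol: from 22.4 kcal/mol to 13.5 kcal/mol.

In its class, 131 steps computed alike, the same change comes to -6.6 kcal/mol in the median and to between -8.0 kcal/mol and -5.2 kcal/mol in eight of ten: this step lies under the lower end of that span.

Add the class's median to a barrier at B3LYP/def2-SVP: in eight of ten or more of these steps the sum lay within 1.4 kcal/mol of the barrier at B3LYP-D3(BJ)/def2-SVP; on a next step of the class allow for as much.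

This step's own sum, 15.8 kcal/mol, misses its barrier at B3LYP-D3(BJ)/def2-SVP by 2.3 kcal/mol: more than the allowance; taken as it is, the barrier at B3LYP/def2-SVP misses that at B3LYP-D3(BJ)/def2-SVP by 8.9 kcal/mol; this step is itself among the 131 steps counted.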